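Note to self, on this single step: `COc1ccc([N+:9]([CH-:6][C:3](OC)=[CH2:4])=[CH2:8])cc1>>COc1ccc([N:9]2[CH:6]=[C:3](OC)[CH2:4][CH2:8]2)cc1`. One bond has to be made, C8-C4, and the drawing shows no bond broken. C8 is the methylene end on N9, C4 is the methylene end on C3. The chain in the reactant runs C8, N9, C6, C3, C4, and its two ends are what join. Reading left to right, C6-C3 rises to a double bond, C3-C4 drops to a single bond and N9-C8 drops to a single bond. On the left, N9 carries the formal plus charge and C6 the formal minus charge; on the right, both formal charges are gone. C3 keeps its methoxy group on both sides, and N9 keeps its para-methoxyphenyl group. The product holds a five-membered ring with one nitrogen in it.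

The step drawn here, read from left to right, is a 1,5-electrocyclisation of a C-vinyl azomethine ylide.

The saddle point and the minima on both sides were optimised at B3LYP-D3(BJ)/def2-SVP, the geometry's own level here. The two other levels, B3LYP/def2-SVP and ωB97X-D/6-311+G(d,p), are single points on those structures. What do I want to keep from this? How far does the barrier differ at each of those two levels, how high does it stand at each, and what does the reaction energy come to?

Bookkeeping for these notes: energies are given in electronic energy at B3LYP-D3(BJ)/def2-SVP in the gas phase and a barrier is counted from the reactant at its lowest located minimum, unless something else is named.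

Differences come first. On the same basis set, in electronic energy in the gas phase, the change from B3LYP-D3(BJ)/def2-SVP to B3LYP/def2-SVP//B3LYP-D3(BJ)/def2-SVP raises the barrier, counted from the reactant at its lowest located minimum, by 1.2 kcal/mol. With a different functional and a different basis set, in electronic energy in the gas phase, the change from B3LYP-D3(BJ)/def2-SVP to ωB97X-D/6-311+G(d,p)//B3LYP-D3(BJ)/def2-SVP moves the barrier, counted from the reactant at its lowest located minimum, by 0.3 kcal/mol: the two values count as about the same.

Now the barriers themselves, for this one saddle point: with the saddle point and the minima on both sides kept as optimised at B3LYP-D3(BJ)/def2-SVP, the barrier in electronic energy above the reactant at its lowest located minimum in the gas phase comes to 10.4 kcal/mol at B3LYP-D3(BJ)/def2-SVP, 11.6 kcal/mol at B3LYP/def2-SVP and 10.1 kcal/mol at ωB97X-D/6-311+G(d,p).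

Reaction energies get their own paragraph, in the same order of levels. For the step as drawn, the calculation gives a -39.1 kcal/mol reaction energy at B3LYP-D3(BJ)/def2-SVP in the gas phase, in electronic energy, between the reactant and the product, each at its lowest located minimum. The single point on the same basis set comes to a -39.0 kcal/mol reaction energy at B3LYP/def2-SVP//B3LYP-D3(BJ)/def2-SVP in the gas phase, in electronic energy, between the reactant and the product, each at its lowest located minimum. The final entry in these notes is a -44.4 kcal/mol reaction energy at ωB97X-D/6-311+G(d,p)//B3LYP-D3(BJ)/def2-SVP in the gas phase, in electronic energy, between the reactant and the product, each at its lowest located minimum.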